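Let us start at the triple bond of `c1coc([C:5]#[CH:9])n1`, where the two ends carry different things. C5 bears the oxazole ring, attached through the ring carbon that stands between the ring oxygen and the ring nitrogen, and C9 bears a hydrogen. Across from it we write `[N-:3]=[N+:7]=[O:4]`, a chain of three atoms with N7 in the middle, a formal positive charge on N7, a formal negative charge on N3 and none on O4.

The whole step on our board is `[N-:3]=[N+:7]=[O:4].c1coc([C:5]#[CH:9])n1>>c1coc(-[c:5]2[n:3][n:7][o:4][cH:9]2)n1`. Two bonds form: O4-C9 and N3-C5. On the right-hand side C5, N3, N7, O4 and C9 make up a new five-membered ring, with the oxazole ring still on C5 and the hydrogen still on C9. The step drawn here, read from left to right, is a 1,3-dipolar cycloaddition of nitrous oxide to an alkyne.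

We locate the saddle point and the minima on both sides at B3LYP-D3(BJ)/def2-SVP, in the gas phase; at the saddle point the five reacting atoms form a ring. Every other level here is a single point on those geometries. Two things are open on the board. How high is the barrier at each level? And how far does that number differ from one level to the next?

Before any number, we fix the convention: what follows is electronic energy at B3LYP-D3(BJ)/def2-SVP in the gas phase, with each barrier counted from the separated molecules, wherever nothing else is named. Our list runs by name: B3LYP/6-31G(d), then M06-2X/6-31G(d) on that same basis set, then ωB97X-D/def2-SVP, which has the basis set of the geometry's own level.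

For the opening name on the list, set against B3LYP-D3(BJ)/def2-SVP, B3LYP/6-31G(d)//B3LYP-D3(BJ)/def2-SVP raises the barrier, counted from the separated molecules, by 2.1 kcal/mol (this shift includes the effect of dropping the dispersion correction); both barriers are in electronic energy in the gas phase. For the second name, set against B3LYP-D3(BJ)/def2-SVP, M06-2X/6-31G(d)//B3LYP-D3(BJ)/def2-SVP raises the barrier, counted from the separated molecules, by 2.9 kcal/mol; both barriers are in electronic energy in the gas phase. For the third, set against B3LYP-D3(BJ)/def2-SVP, ωB97X-D/def2-SVP//B3LYP-D3(BJ)/def2-SVP raises the barrier, counted from the separated molecules, by 4.3 kcal/mol; both barriers are in electronic energy in the gas phase.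

With those shifts on the board, we write the barriers themselves, in the same order of levels. On the geometries optimised at B3LYP-D3(BJ)/def2-SVP, the saddle point's and those of the minima on both sides, the barrier in electronic energy above the separated molecules in the gas phase comes to 24.0 kcal/mol at B3LYP-D3(BJ)/def2-SVP, 26.1 kcal/mol at B3LYP/6-31G(d), 26.9 kcal/mol at M06-2X/6-31G(d) and 28.3 kcal/mol at ωB97X-D/def2-SVP.

Now we turn to the energy of the whole step, from the separate molecules on the left to `c1coc(-c2conn2)n1` on the right. What does it come to at each level? We begin at the geometry's own level, where the calculation has a reaction energy of -46.0 kcal/mol at B3LYP-D3(BJ)/def2-SVP in the gas phase, in electronic energy, between the separate, relaxed molecules of the two sides. Beside it we write a reaction energy of -46.7 kcal/mol at B3LYP/6-31G(d)//B3LYP-D3(BJ)/def2-SVP in the gas phase, in electronic energy, between the separate, relaxed molecules of the two sides. Next comes a reaction energy of -52.8 kcal/mol at M06-2X/6-31G(d)//B3LYP-D3(BJ)/def2-SVP in the gas phase, in electronic energy, between the separate, relaxed molecules of the two sides. Our list closes with a reaction energy of -49.8 kcal/mol at ωB97X-D/def2-SVP//B3LYP-D3(BJ)/def2-SVP in the gas phase, in electronic energy, between the separate, relaxed molecules of the two sides.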